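I start with the drawing. The reaction is `O=[N+]([O-])c1ccc([N:8]=[N+:4]=[N-:3])cc1.NC(=O)[CH:6]=[CH2:5]>>NC(=O)[C@@H:6]1[N:8](c2ccc([N+](=O)[O-])cc2)[N:4]=[N:3][CH2:5]1`. One partner is an azide, a chain of three nitrogens: N8, N4 and N3. N8 is the inner end of the chain. It carries a benzene ring, and that ring carries a nitro group on the carbon opposite. N4 sits in the middle. N3 is the free end, with nothing on it. The other partner is a small alkene with an amide group. C6 carries that amide group and one hydrogen. C5 is the bare methylene end. So one alkene carbon has the amide group right on it, and the other has only hydrogens.

Now I turn to the product. In the product N8 is bonded to C6, and N3 is bonded to C5. So N8-C6 forms, and N3-C5 forms. N8-N4 drops to a single bond. C6-C5 drops to a single bond as well. The benzene ring stays on N8, and the amide group stays on C6. A ring of five atoms closes, three nitrogens and two carbons, in the order C6, N8, N4, N3, C5. C6 ends up with four different neighbours.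

That gives me four questions. Where on the path does the transition state lie? How high is the barrier? Where on the path does each of the two new bonds reach the middle of its change? How many stages does the path have?

I fix my terms now. By bond order is meant the Wiberg bond order in the IAO basis, by charge the IAO charge. One more convention for what comes: barriers are counted from the complex of the two partners; unless something else is named they are given in electronic energy, in the gas phase, at B3LYP-D3(BJ)/def2-SVP.

I take the path from the reactant end and go straight to the position of the transition state. The transition state comes at 46% of the stretch of the path in which the bonds change. I stop on the path and look at the energy and the two new bonds. At 46% of the stretch of the path in which the bonds change the electronic energy at B3LYP-D3(BJ)/def2-SVP in the gas phase is 15.8 kcal/mol above the complex of the two partners, with N8-C6 at 2.17 Å (bond order 0.30), N3-C5 at 2.08 Å (0.40). Now the height. The calculation gives a barrier in electronic energy above the complex of the two partners at B3LYP-D3(BJ)/def2-SVP in the gas phase that comes to 15.8 kcal/mol. Beside it stands a barrier in electronic energy above the complex of the two partners at ωB97M-V/def2-TZVP//B3LYP-D3(BJ)/def2-SVP in the gas phase that comes to 21.1 kcal/mol. I commit to the position as well: judged by how far the bond changes have come, the transition state is early.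

I move on toward the product end and look at the same two new bonds again. At 73% of the stretch of the path in which the bonds change the electronic energy at B3LYP-D3(BJ)/def2-SVP in the gas phase is 6.2 kcal/mol above the complex of the two partners, with N8-C6 at 1.92 Å (bond order 0.62), N3-C5 at 1.73 Å (0.79).

Now I take each new bond on its own and ask where it reaches the middle of its change. N8-C6 is half changed at 61% of the stretch of the path in which the bonds change, and N3-C5 is half changed at 53% of that stretch.

One question remains, the number of stages. The path runs in one stage.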